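Look at the groups first, class, in `N#[N+][C:4]([C:8]#[N:5])=[CH:7][O-]>>[N-]=[N+]=[C:4]=[C:8]=[N:5][CH:7]=O`. On the left, C4 carries the diazonium group and the cyano group, whose carbon is C8 and whose nitrogen is N5. C4 is double-bonded to C7, and C7 carries one hydrogen and the negatively charged oxygen. What changes on the right? N5-C7 forms and C4-C7 breaks, so C7, with its hydrogen and oxygen, has moved from C4 to N5. C8-C4, the bond from C7 to its oxygen and the bond from C4 to the diazonium nitrogen are drawn single on the left and double on the right, while N5-C8 and the N-N bond are drawn triple on the left and double on the right.

Where was the geometry found? The saddle point and the minima on both sides were optimised at B3LYP-D3(BJ)/def2-SVP, in the gas phase. At that saddle point the reacting atoms C4, C8, N5 and C7 form a ring of four atoms. Two questions are now open for you: how high is the barrier, and how far does its number differ from level to level?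

Unless something else is named, an energy here is an electronic energy at B3LYP-D3(BJ)/def2-SVP in the gas phase, and a barrier is counted from the minimum at the reactant end of the path. The step has a barrier of 71.3 kcal/mol in electronic energy above the minimum at the reactant end of the path at B3LYP-D3(BJ)/def2-SVP in the gas phase. And the two ends of the path? They are separated by a reaction energy of 20.0 kcal/mol in electronic energy between the minima at the two ends of the path at B3LYP-D3(BJ)/def2-SVP in the gas phase.

You have three further levels, each a single point on those structures. Begin with the one that keeps the basis set of the geometry's level. The calculation gives a barrier of 71.6 kcal/mol in electronic energy above the minimum at the reactant end of the path at B3LYP/def2-SVP//B3LYP-D3(BJ)/def2-SVP in the gas phase. For the two ends of the path, you get a reaction energy of 18.9 kcal/mol in electronic energy between the minima at the two ends of the path at B3LYP/def2-SVP//B3LYP-D3(BJ)/def2-SVP in the gas phase. What is the shift? Going from B3LYP-D3(BJ)/def2-SVP to B3LYP/def2-SVP//B3LYP-D3(BJ)/def2-SVP, in electronic energy in the gas phase, moves the barrier, counted from the minimum at the reactant end of the path, by 0.2 kcal/mol, which counts as about the same.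

Now take the second of the three. Here you read a barrier of 73.1 kcal/mol in electronic energy above the minimum at the reactant end of the path at M06-2X/def2-TZVP//B3LYP-D3(BJ)/def2-SVP in the gas phase. The two ends are separated by a reaction energy of 28.3 kcal/mol in electronic energy between the minima at the two ends of the path at M06-2X/def2-TZVP//B3LYP-D3(BJ)/def2-SVP in the gas phase. And the shift? Going from B3LYP-D3(BJ)/def2-SVP to M06-2X/def2-TZVP//B3LYP-D3(BJ)/def2-SVP, in electronic energy in the gas phase, raises the barrier, counted from the minimum at the reactant end of the path, by 1.7 kcal/mol.

One level remains. Your barrier now is a barrier of 75.4 kcal/mol in electronic energy above the minimum at the reactant end of the path at ωB97M-V/def2-TZVP//B3LYP-D3(BJ)/def2-SVP in the gas phase. Between the two ends stands a reaction energy of 32.4 kcal/mol in electronic energy between the minima at the two ends of the path at ωB97M-V/def2-TZVP//B3LYP-D3(BJ)/def2-SVP in the gas phase. What remains is the shift for this case: going from B3LYP-D3(BJ)/def2-SVP to ωB97M-V/def2-TZVP//B3LYP-D3(BJ)/def2-SVP, in electronic energy in the gas phase, raises the barrier, counted from the minimum at the reactant end of the path, by 4.1 kcal/mol.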